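I start with what is drawn. The parent step is `C[N+:5](=[CH2:4])[CH2-:2].C[CH:3]=[CH2:9]>>C[N:5]1[CH2:4][CH2:9][C@H:3](C)[CH2:2]1`. The dipole `[CH2:4]=[N+:5]([CH2-:2])C` has N5 in the middle, with a methyl group on it. C2 and C4 flank N5, and each carries two hydrogens. The alkene `[CH2:9]=[CH:3]C` has a methyl group on C3 and two hydrogens on C9. Now the second member. Its dipole is `[CH2-:2]/[N+:5](C)=[CH:4]\C`. I compare atom by atom. C4 there carries one hydrogen and one methyl group, and the alkene is the same molecule. That is the one change. It sits directly on a reacting atom.

What must happen? C4-C9 forms and C2-C3 forms. C4-N5 drops to a single bond. C9-C3 drops to a single bond too. The products are `C[C@H]1CCN(C)C1` and `C[C@@H]1C[C@@H](C)N(C)C1`, each with a ring of five atoms. I note that both transition states are endo.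

What would a forecaster say from these structures alone? The forecaster reasoned that the alkene had no activating group. It expected any electronic push from the new methyl group to change the barrier only slightly. The forecaster thought the real issue would be space around C4 in the endo arrangement. It reasoned that the methyl group would hinder the approach of the alkene. The added group should also stiffen the dipole, and that should make the geometry for forming both bonds a bit costlier. The forecaster expected the hydrogen member to have the lower barrier, and it guessed a definite gap.

Now the barriers. What follows is electronic energy at ωB97M-V/def2-TZVP on geometries from B3LYP-D3(BJ)/def2-SVP in the gas phase, with each barrier counted from the separated molecules, wherever nothing else is named. The blind forecast that the hydrogen member would have the lower barrier holds: the barrier in electronic energy above the separated molecules at ωB97M-V/def2-TZVP//B3LYP-D3(BJ)/def2-SVP in the gas phase for the hydrogen member, 1.0 kcal/mol, is lower than that for the methyl member, 3.4 kcal/mol. Setting the two members side by side, the barrier in electronic energy above the separated molecules at ωB97M-V/def2-TZVP//B3LYP-D3(BJ)/def2-SVP in the gas phase of the methyl member lies 2.4 kcal/mol above that of the hydrogen member. That leaves the size of the gap. The blind forecast of 1.5 kcal/mol for the gap by which the hydrogen member would lie below the other, both barriers taken in electronic energy above the separated molecules at ωB97M-V/def2-TZVP//B3LYP-D3(BJ)/def2-SVP in the gas phase, came out 0.9 kcal/mol too small, which counts as a hit.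

Next I take the transition states. The methyl group stands on C4. The bond to ask about now is C4-C9. C4-C9 at the transition state of the methyl member, 2.45 Å, is shorter than that bond at the transition state of the hydrogen member, 2.50 Å.

Now I turn to C2-C3, at the other end of the dipole, and to how far each bond has come. Bond orders are Wiberg bond orders in the IAO basis, at B3LYP-D3(BJ)/def2-SVP. The two members are about the same in the C2-C3 distance, the mean share of their change in bond order that the two forming bonds have made and the synchronicity, all at the transition state.

I set the two forming bonds of the hydrogen member against each other. C4-C9 at the transition state of the hydrogen member, 2.50 Å, and C2-C3, 2.47 Å, are about the same, and at the transition state of the hydrogen member, C2-C3 and C4-C9 are about equally far along. The methyl member gets the same test. C4-C9 at the transition state of the methyl member, 2.45 Å, and C2-C3, 2.46 Å, are about the same, and C2-C3 and C4-C9 are about equally far along at the transition state of the methyl member.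

Where on the path do these saddle points stand? The transition state is early in both members.

Where does the step end? The reaction energy in electronic energy between the separate, relaxed molecules of the two sides at ωB97M-V/def2-TZVP//B3LYP-D3(BJ)/def2-SVP in the gas phase for the methyl member, -71.1 kcal/mol, is higher than that for the hydrogen member, -73.4 kcal/mol.

One check remains on the two barriers. The barrier in electronic energy above the separated molecules at B3LYP-D3(BJ)/def2-SVP in the gas phase for the methyl member, 0.2 kcal/mol, is higher than that for the hydrogen member, -2.1 kcal/mol.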